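A: Start with the reactant, `C/[C:9]([NH2:4])=[N:3]/[O:1][C:8](=O)O`. C9 carries a methyl group and the amino nitrogen N4, and it is doubly bonded to N3. N3 is bonded to O1, and O1 is bonded to C8, the carbon of a carbonic acid group with a carbonyl oxygen and a hydroxyl group.

B: And the products?

A: `C[C-:9]=[N+:3]=[O:1]` and `[NH2:4][C:8](=O)O`. The amino group ends up on C8. So C8-N4 forms, C9-N4 breaks and C8-O1 breaks, all in the same step.

B: Trace the atoms that take part.

A: C9, N3, O1, C8, N4. At the saddle point these reacting atoms form a ring of five atoms. N4 passes from one carbon of that ring to the other, while O1 lets go of C8 and stays with N3.

B: What remains on C9 in the fragment?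

A: The methyl group and N3 alone. As drawn, C9 bears a negative formal charge and N3 a positive one, with O1 doubly bonded to N3.

B: Two bonds break and one bond forms. How high is the barrier, and how much does the number move from one level of theory to another?

A: A convention comes before any number: barriers are counted from the minimum at the reactant end of the path; unless something else is named they are given in electronic energy, in the gas phase, at B3LYP-D3(BJ)/def2-SVP. For this saddle point the calculation gives a barrier of 57.3 kcal/mol in electronic energy above the minimum at the reactant end of the path at B3LYP-D3(BJ)/def2-SVP in the gas phase.

B: And the two fragments against the reactant?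

A: The calculation gives a reaction energy of 14.1 kcal/mol in electronic energy between the minima at the two ends of the path at B3LYP-D3(BJ)/def2-SVP in the gas phase.

B: Take the same functional with its dispersion term removed. What then?

A: The calculation gives a barrier of 59.0 kcal/mol in electronic energy above the minimum at the reactant end of the path at B3LYP/def2-SVP//B3LYP-D3(BJ)/def2-SVP in the gas phase. Seen from the other side, at B3LYP-D3(BJ)/def2-SVP, in electronic energy, the D3(BJ) dispersion term lowers the barrier, counted from the minimum at the reactant end of the path, by 1.7 kcal/mol.

B: Next functional, with the other basis set.

A: The calculation gives a barrier of 65.9 kcal/mol in electronic energy above the minimum at the reactant end of the path at M06-2X/def2-TZVP//B3LYP-D3(BJ)/def2-SVP in the gas phase. As for the shift, going from B3LYP-D3(BJ)/def2-SVP to M06-2X/def2-TZVP//B3LYP-D3(BJ)/def2-SVP, in electronic energy in the gas phase, raises the barrier, counted from the minimum at the reactant end of the path, by 8.5 kcal/mol. For the products it finds a reaction energy of 18.9 kcal/mol in electronic energy between the minima at the two ends of the path at M06-2X/def2-TZVP//B3LYP-D3(BJ)/def2-SVP in the gas phase.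

B: And the third functional in that basis set?

A: There the calculation gives a barrier of 64.4 kcal/mol in electronic energy above the minimum at the reactant end of the path at ωB97M-V/def2-TZVP//B3LYP-D3(BJ)/def2-SVP in the gas phase, along with a reaction energy of 21.0 kcal/mol in electronic energy between the minima at the two ends of the path at ωB97M-V/def2-TZVP//B3LYP-D3(BJ)/def2-SVP in the gas phase.

B: And its shift against the level of the geometries?

A: By the calculation, going from B3LYP-D3(BJ)/def2-SVP to ωB97M-V/def2-TZVP//B3LYP-D3(BJ)/def2-SVP, in electronic energy in the gas phase, raises the barrier, counted from the minimum at the reactant end of the path, by 7.1 kcal/mol.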